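`CC(=O)N(C)[C:5]1=[CH:2][C@@H:1](C)[O:8]1`

As drawn, C5 of `CC(=O)N(C)[C:5]1=[CH:2][C@@H:1](C)[O:8]1` carries an amide nitrogen, and that nitrogen bears a methyl group and an acetyl group. C1 carries a methyl group and a hydrogen and is a stereogenic centre. C2 carries one hydrogen, and O8 carries no substituent outside the ring. The molecule holds a four-membered ring of three carbons and one oxygen, with one carbon-carbon double bond inside it. Within that ring, C5 is double-bonded to C2, C2 is singly bonded to C1, and O8 links C1 to C5. The amide nitrogen therefore stands on a ring carbon that is bonded to the ring oxygen and is also one end of the ring double bond.

The reaction as a whole is `CC(=O)N(C)[C:5]1=[CH:2][C@@H:1](C)[O:8]1>>CC(=O)N(C)[C:5](/[CH:2]=[CH:1]/C)=[O:8]`. Reactant and product contain the same atoms, so the step is an isomerisation. O8-C1 breaks, and the ring is lost. O8-C5 rises to a double bond. C2-C1 rises to a double bond. C5-C2 drops to a single bond.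

The product, `C/[CH:1]=[CH:2]/[C:5](=[O:8])N(C)C(C)=O`, is an open chain. O8 is now a carbonyl oxygen on C5, and C5 still carries the nitrogen. That nitrogen keeps its methyl group and its acetyl group, and it now stands between two carbonyl groups. C2 keeps its hydrogen and links C5 to C1. C1 keeps its methyl group and its hydrogen, and the stereogenic centre of the reactant has become one end of a carbon-carbon double bond, drawn in the (E) form. The methyl group on C1 thus ends up at the far end of the chain, and the acetyl group stays unchanged on the nitrogen.

For this reaction's class there is a card, counted over 54 reactions that we computed ourselves; as drawn, each is a four-electron ring opening of a 2H-oxete, and each has a path that joins its two ends; all of them are computed here along the path that forms the new stereogenic double bond in the (E) form, start from a 2H-oxete with two groups, one of them a methyl group, and have 10 to 16 non-hydrogen atoms in all. A barrier counts from the minimum at the reactant end of the path; all energies are electronic, at ωB97M-V/def2-TZVP//B3LYP-D3(BJ)/def2-SVP in the gas phase. The card's barriers have a median of 24.9 kcal/mol; eight of ten lie between 18.9 kcal/mol and 26.8 kcal/mol. The card's test on itself: each member is left out in turn and given the median of the others; the mean absolute error is 2.8 kcal/mol, and 56% of the estimates lie within two kcal/mol. For this reaction the estimate, the median of the other members, is 24.9 kcal/mol. Its calculated barrier is 21.0 kcal/mol. This barrier lies inside the span in which eight of ten of the card's barriers lie. The estimate came out 3.9 kcal/mol too high, a miss larger than the card's mean error of 2.8 kcal/mol. At the saddle point, for O8-C1 eight of ten of the card's reactions have 1.96 Å to 2.07 Å, the card estimates 1.98 Å, and the calculation gives 1.95 Å. The saddle point is central, judged by how far the bond changes have come.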